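`Clc1ccccc1[C:6]([CH:8]=[C:2]=[O:4])=[O:9].FC(F)(F)[CH:5]=[O:10]`

Two bonds have to be made, O9-C5 and C2-O10, and no pair of bonded atoms comes apart, as the labelled reaction shows: `Clc1ccccc1[C:6]([CH:8]=[C:2]=[O:4])=[O:9].FC(F)(F)[CH:5]=[O:10]>>FC(F)(F)[C@H:5]1[O:9][C:6](c2ccccc2Cl)=[CH:8][C:2](=[O:4])[O:10]1`.

The step drawn here, read from left to right, is a [4+2] cycloaddition of an alpha-oxoketene with a carbonyl compound to a 1,3-dioxin-4-one.

What are the two molecules on the left? One is the alpha-oxoketene. Its chain runs from the carbonyl oxygen O9 through C6 and C8 to C2, and the ketene oxygen O4 ends it. C6 carries a phenyl ring with a chlorine on the ring carbon next to the point of attachment, and C8 carries one hydrogen. The other molecule is an aldehyde: C5 is double-bonded to O10 and carries one hydrogen and a trifluoromethyl group.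

What stands on the right? A single molecule with a six-membered ring. The ring runs from C5 through O9, C6, C8, C2 and O10 back to C5.

Which atoms do the new bonds join? O9-C5 joins the ketone oxygen of the alpha-oxoketene to the aldehyde carbon. C2-O10 joins the ketene carbon to the aldehyde oxygen.

What becomes of the bonds already there? O9-C6 drops to a single bond, C8-C2 drops to a single bond, and C5-O10 drops to a single bond. C6-C8 rises to a double bond.

What do the reacting atoms carry on the right? C5 bears O9, O10, its hydrogen and the trifluoromethyl group, four different substituents, and it is drawn as a stereocentre of one configuration. C2 bears O4 as a carbonyl oxygen and O10 as a ring oxygen, an ester group inside the ring.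

A reaction energy is the difference between the separate, relaxed molecules of the two sides; all energies are electronic energies in the gas phase; the geometries come from B3LYP-D3(BJ)/def2-SVP and stay the same at both levels. The reaction energy of this step is -35.4 kcal/mol at M06-2X/def2-TZVP, -33.0 kcal/mol at ωB97M-V/def2-TZVP: the reaction energy shifts by +2.4 kcal/mol. In this class, with 473 steps counted, the shift has a median of +1.9 kcal/mol, eight of ten from +1.2 kcal/mol to +2.5 kcal/mol; this step is among those counted and lies inside that span. As to a further step of the class, its reaction energy at M06-2X/def2-TZVP plus 1.9 kcal/mol stands for the one at ωB97M-V/def2-TZVP, usually to within 0.7 kcal/mol, as far as that span reaches from the median; that margin is on the change of level alone. On this step: -35.4 kcal/mol plus 1.9 kcal/mol gives -33.5 kcal/mol; the value computed at ωB97M-V/def2-TZVP is -33.0 kcal/mol; the two values lie 0.5 kcal/mol apart, inside the margin.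

How often such an estimate holds was counted on some computed cases of the class; for further cases it may hold less often.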